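In `Fc1cccc([C:5]([CH:4]=[CH2:9])=[N+:1]=[N-:8])c1>>Fc1cccc([C:5]2=[CH:4][CH2:9][N:8]=[N:1]2)c1` the bond to be made is C9-N8, and the second bond of C9-C4 is the one to be given up: C9-C4 drops to a single bond. As drawn, from left to right, this step is a 1,5-electrocyclisation of a vinyldiazo compound to a 3H-pyrazole.

The reactant `[CH2:9]=[CH:4][C:5](=[N+:1]=[N-:8])c1cccc(F)c1` has its reacting atoms in an open chain built on C5. That carbon bears a phenyl ring, a vinyl group made of C4 and C9, and a diazo group made of N1 and N8. C5 is doubly bonded to N1 as drawn; N1 carries a formal positive charge, and the terminal N8 carries a formal negative charge. C4 bears one hydrogen, and C9, the end of the vinyl group, bears two. The phenyl ring has a fluorine meta to the ring carbon bonded to C5. The product `Fc1cccc([C:5]2=[CH:4][CH2:9][N:8]=[N:1]2)c1` is a neutral five-membered ring of C5, C4, C9, N8 and N1, with no formal charges, and the new bond from C9 to N8 closes it. C4-C5 rises to a double bond. C9 is now a methylene group in the ring, bonded to C4 and N8. N8 is doubly bonded to N1, and N1 is singly bonded to C5.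

The geometries come from B3LYP-D3(BJ)/def2-SVP and stay the same at both levels; each reaction energy is taken between the reactant and the product, each at its lowest located minimum; electronic energies in the gas phase are used throughout. At M06-2X/def2-TZVP this step's reaction energy is -11.6 kcal/mol; at ωB97M-V/def2-TZVP it is -15.1 kcal/mol, a shift of -3.5 kcal/mol. Within the class, over 97 counted steps, shifts run from -4.5 kcal/mol to -3.5 kcal/mol in eight cases of ten, with a median of -3.8 kcal/mol; among those counted, this step lies at the upper end of that span. For a further step in this class, the reaction energy at ωB97M-V/def2-TZVP is estimated as the one at M06-2X/def2-TZVP less 3.8 kcal/mol, with a margin of 0.7 kcal/mol, that span's farthest reach from its median; the margin is on the shift between the two levels alone, not on how accurate either level is. This step by the rule: -11.6 kcal/mol less 3.8 kcal/mol comes to -15.4 kcal/mol; at ωB97M-V/def2-TZVP the calculation gives -15.1 kcal/mol, a gap of 0.3 kcal/mol, inside the margin.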